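`C[C:4](C)=[CH:6]Br.Clc1ccc([C:8](=[O:1])[O:2][OH:9])cc1>>C[C:4]1(C)[C@H:6](Br)[O:9]1.Clc1ccc([C:8]([OH:1])=[O:2])cc1`

`C[C:4](C)=[CH:6]F.Clc1ccc([C:8](=[O:1])[O:2][OH:9])cc1>>C[C:4]1(C)[C@H:6](F)[O:9]1.Clc1ccc([C:8]([OH:1])=[O:2])cc1`

The two reactions shown share their class: either one, taken from left to right as drawn, is an epoxidation of an alkene by a peracid (the Prilezhaev reaction).

Both reactions start from the same peracid, `[O:1]=[C:8]([O:2][OH:9])c1ccc(Cl)cc1`, and both give the same carboxylic acid, `[O:2]=[C:8]([OH:1])c1ccc(Cl)cc1`. In the peracid, C8 carries a chlorinated benzene ring, a double bond to O1 and a single bond to O2; O2 is joined to O9, and O9 carries H9. The other partner on the left-hand side is a substituted alkene, in which C4 bears two methyl groups and is double-bonded to C6. For the bromo member this alkene is `C[C:4](C)=[CH:6]Br`, and for the fluoro member it is `C[C:4](C)=[CH:6]F`. On the right-hand side, next to the carboxylic acid, stands an epoxide, a three-membered ring of C4, C6 and O9: `C[C:4]1(C)[O:9][C@H:6]1Br` for the bromo member and `C[C:4]1(C)[O:9][C@H:6]1F` for the fluoro member. In both reactions the right-hand side has three new bonds, C4-O9, C6-O9 and H9-O1, and the bonds O9-H9 and O9-O2 are gone. C4-C6 drops to a single bond, C8-O1 drops to a single bond, and O2-C8 rises to a double bond. The one group that is changed is the halogen: a bromine atom in the bromo member and a fluorine atom in the fluoro member. On each side it sits directly on C6, an atom whose bonds change, and one bond away from C4. On the right-hand side it is also one bond away from O9.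

A reaction energy is, for both members, the difference between the separate, relaxed molecules of the two sides, left-hand side subtracted from right-hand side; neither the kind of energy nor the level changes: each number is an electronic reaction energy at B3LYP-D3(BJ)/def2-SVP; the same structures, those optimised in the gas phase, are used in both media; which member has the lower, that is the more negative, reaction energy is said only for differences above 1.0 kcal/mol.

For the reaction energy in the gas phase the calculation returns -51.3 kcal/mol for the bromo member and -56.3 kcal/mol for the fluoro member: a difference of 5.0 kcal/mol, and the fluoro member lies lower.

In a conductor-like polarizable continuum model of toluene the reaction energy of the bromo member is -52.9 kcal/mol and that of the fluoro member -58.0 kcal/mol: a difference of 5.1 kcal/mol, and the fluoro member lies lower.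

The fluoro member's reaction energy less the bromo member's equals the energy of an exchange on paper, in which the fluoro member's reaction runs forwards and the bromo member's backwards.

The shifts from the gas phase to the conductor-like model of toluene are -1.6 kcal/mol (the bromo member) and -1.7 kcal/mol (the fluoro member); the difference reads -5.0 kcal/mol in the gas phase and -5.1 kcal/mol in the conductor-like model of toluene and so changes by 0.1 kcal/mol.

Within the class (570 counted pairs from 412 reactions), the median sizes are 1.5 kcal/mol for the shift of a reaction energy and 0.2 kcal/mol for the change of a difference; in eight pairs out of ten the change stays at 0.5 kcal/mol or less; 314 pairs can be ranked in the gas phase, and in the conductor-like model of toluene the ranking is unchanged in 302, reversed in none and lost, as too close, in 12; this pair was itself counted.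

Given a further pair from this class, take the difference in the conductor-like model of toluene to be its value in the gas phase: within 0.5 kcal/mol of that value eight times out of ten; of the 314 ranked pairs the ranking survives in 302; for a single reaction energy the median shift is 1.5 kcal/mol, two times the difference's 0.2 kcal/mol or more; what is measured is the change of medium, not the error of the continuum model.

This pair's own difference changes by 0.1 kcal/mol between the two settings, within the rule's 0.5 kcal/mol; in the gas phase as in the conductor-like model of toluene, the lower reaction energy belongs to the fluoro member.

How often such an estimate holds was counted on some computed cases of the class; for further cases it may hold less often.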